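`N#CC[N:6]=[N+:2]=[N-:8].CC(=O)c1ccc([C:9]#[CH:3])cc1`

Notes to self on this step, kept plain. Two bonds have to be made: N6-C9 and N8-C3. As drawn, none breaks: N2 stays bonded to N8, and C9 stays bonded to C3. The step as a whole is `N#CC[N:6]=[N+:2]=[N-:8].CC(=O)c1ccc([C:9]#[CH:3])cc1>>CC(=O)c1ccc(-[c:9]2[n:6](CC#N)[n:2][n:8][cH:3]2)cc1`. As drawn, from left to right, this step is a 1,3-dipolar cycloaddition of an azide to an alkyne.

Reading the partners off the drawing. The azide is `N#CC[N:6]=[N+:2]=[N-:8]`. N6 is the nitrogen carrying the methylene group, and that methylene carries the cyano group. N2 is the central nitrogen with the formal plus charge, N8 the terminal nitrogen with the formal minus charge. The alkyne is `CC(=O)c1ccc([C:9]#[CH:3])cc1`. C3 is the terminal carbon with its hydrogen, and C9 is the carbon bonded to the benzene ring, with the acetyl group para on that ring. The product is `CC(=O)c1ccc(-[c:9]2[n:6](CC#N)[n:2][n:8][cH:3]2)cc1`. N6 is now joined to C9 and N8 to C3, so a ring closes. Going round it: N6, N2, N8, C3, C9, then back to N6. The product's new ring has five members, three nitrogens and two carbons. The methylene group with its cyano group stays on N6, the benzene ring stays on C9, and the hydrogen stays on C3.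

What the drawing leaves open: how high the path climbs, where its transition state lies, and how far the new bonds have come there. For that I need the calculation. The setting, unless another is named: electronic energy, B3LYP-D3(BJ)/def2-SVP, the gas phase, with a barrier measured from the complex of the two partners. Throughout, charges are IAO charges and bond orders are Wiberg bond orders in the IAO basis.

The pairs to watch are N6-C9 and N8-C3: once 25% of the stretch of the path in which the bonds change lies behind, the electronic energy at B3LYP-D3(BJ)/def2-SVP in the gas phase has come to 18.8 kcal/mol above the complex of the two partners; N6-C9 measures 2.29 Å (bond order 0.20), N8-C3 measures 2.16 Å (0.29). Where does the transition state lie? The transition state lies at 28% of the stretch of the path in which the bonds change. How high does it stand? The calculation has a barrier that comes to 19.1 kcal/mol in electronic energy above the complex of the two partners at B3LYP-D3(BJ)/def2-SVP in the gas phase. Beside it stands a barrier that comes to 23.3 kcal/mol in electronic energy above the complex of the two partners at ωB97M-V/def2-TZVP//B3LYP-D3(BJ)/def2-SVP in the gas phase. How far have the two forming bonds come at the transition state? The two forming bonds have made 22% of their change in bond order at the transition state, on average: by that measure (under 40% early, over 60% late) it is early; where it lies on the way, in per cent of the stretch, is another measure. The path has a single stage.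

Then back to N6 with C9 and N8 with C3: once 75% of the stretch of the path in which the bonds change lies behind, the electronic energy at B3LYP-D3(BJ)/def2-SVP in the gas phase has come to 21.1 kcal/mol below the complex of the two partners; N6-C9 measures 1.77 Å (bond order 0.83), N8-C3 measures 1.55 Å (1.04). At 75% of that stretch the path is not yet at its end: the energy there lies 44.7 kcal/mol above the minimum at the product end of the path. The whole step carries a reaction energy that comes to -65.8 kcal/mol in electronic energy between the minima at the two ends of the path at B3LYP-D3(BJ)/def2-SVP in the gas phase.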